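Bonds to make and break in `COC(=O)[C:5]1=[C:6](c2ccccc2Cl)[C@H:8]2O[C@@H:4]1[CH:9]=[CH:7]2>>COC(=O)[c:5]1[c:6](-c2ccccc2Cl)[cH:8]o[cH:4]1.[CH:7]#[CH:9]`: C8-C7 and C4-C9 break, and no two atoms that are apart on the left end up bonded to each other on the right. The step drawn here, read from left to right, is a retro-Diels-Alder loss of an alkyne from a 7-oxanorbornadiene to a furan.

Left side, then: one bicyclic molecule, `COC(=O)[C:5]1=[C:6](c2ccccc2Cl)[C@@H:8]2[CH:7]=[CH:9][C@H:4]1O2`. Its two bridgeheads are C8 and C4, joined through a single oxygen atom. Two further links run between them. One goes C8, C6, C5, C4, with C6-C5 drawn as a double bond. The other goes C8, C7, C9, C4, with C9-C7 drawn as a double bond. What sits on these atoms, as drawn: C8, C4, C7 and C9 each carry one hydrogen, C5 carries a methyl ester through its carbonyl carbon, and C6 carries a phenyl ring with a chlorine on the carbon next to the point of attachment.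

Right side: two separate molecules. One, `COC(=O)[c:5]1[cH:4]o[cH:8][c:6]1-c1ccccc1Cl`, is a furan, a five-membered ring of four carbons and one oxygen. Here C8 and C4 are the ring carbons bonded to the oxygen, and C6 and C5 are the neighbouring pair between them. The other, `[CH:7]#[CH:9]`, is acetylene, made of C7 and C9 alone with their hydrogens.

Bond by bond in the drawn ring: C8-C6 rises to a double bond, C5-C4 rises to a double bond, and C6-C5 drops to a single bond. C9-C7 is a triple bond in acetylene.

Both levels are run on one set of geometries, from B3LYP-D3(BJ)/def2-SVP; all energies are electronic energies in the gas phase; by reaction energy is meant the difference between the separate, relaxed molecules of the two sides. From B3LYP/def2-SVP to B3LYP-D3(BJ)/def2-SVP this step's reaction energy goes from 11.6 kcal/mol to 17.2 kcal/mol: a shift of +5.6 kcal/mol. Among the 242 steps counted for this class, the shift has a median of +7.0 kcal/mol, eight of ten from +5.5 kcal/mol to +10.2 kcal/mol; this step, one of those counted, lies inside that span. For a further step in this class, add 7.0 kcal/mol to the value at B3LYP/def2-SVP, and the result estimates that step's reaction energy at B3LYP-D3(BJ)/def2-SVP, with a margin of 3.2 kcal/mol (how far that span reaches from its median); such a margin covers the move from one level to the other and says nothing of the error left at the second. Applied to this step, the rule turns 11.6 kcal/mol into 18.6 kcal/mol (plus 7.0 kcal/mol), where B3LYP-D3(BJ)/def2-SVP gives 17.2 kcal/mol, a gap of 1.4 kcal/mol, inside the margin.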